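On the left of the drawing stand two neutral molecules. In `CC[S@:5](=O)CC#N` the sulfur S5 already carries one oxygen, and beside that oxygen an ethyl group and a methylene group that bears a cyano group. In `[O:9]=[C:6]([O:7][OH:8])C1CC1` the carbon C6 carries a three-membered carbon ring, the doubly bonded oxygen O9 and the oxygen O7, and O7 is joined to O8, which bears the hydrogen H8. The step, with its reacting atoms labelled, is `CC[S@:5](=O)CC#N.C1CC1[C:6](=[O:9])[O:7][OH:8]>>CC[S:5](=O)(CC#N)=[O:8].C1CC1[C:6]([OH:9])=[O:7]`.

Comparing the two sides, S5-O8 forms and H8-O9 forms, while O8-H8 breaks and O8-O7 breaks. On the right, S5 carries two oxygens, and O8 is one of them. Around C6 the drawing exchanges the double bond: O7-C6 rises to a double bond and C6-O9 drops to a single bond. The step drawn here, read from left to right, is an oxidation of a sulfoxide to a sulfone by a peracid. The barrier is computed for the neutral sulfoxide and the neutral peracid in the gas phase, so it gives no rate, and this step alone does not show how a sulfoxide compares with its sulfide.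

The saddle point and the minima on both sides were optimised at B3LYP-D3(BJ)/def2-SVP, and every other level named below is a single point on those geometries. What, then, is open? How high is the saddle point at the level of the geometry? What barrier does each of the other levels assign to it? Which reaction energy belongs to each level? And how far does each single-point barrier lie from the barrier of the geometry's own level?

Energies are given in electronic energy at B3LYP-D3(BJ)/def2-SVP in the gas phase and a barrier is counted from the separated molecules, unless something else is named. The calculation gives a barrier of 8.6 kcal/mol at B3LYP-D3(BJ)/def2-SVP in the gas phase, in electronic energy, above the separated molecules. Two functionals appear among the single points, and the levels are taken functional by functional, with the two basis sets of the second functional side by side. A first single point yields a barrier of 23.3 kcal/mol at M06-2X/def2-TZVP//B3LYP-D3(BJ)/def2-SVP in the gas phase, in electronic energy, above the separated molecules. The second single point yields a barrier of 19.3 kcal/mol at ωB97X-D/def2-TZVP//B3LYP-D3(BJ)/def2-SVP in the gas phase, in electronic energy, above the separated molecules. The third, with the same functional and a different basis set, yields a barrier of 18.2 kcal/mol at ωB97X-D/6-311+G(d,p)//B3LYP-D3(BJ)/def2-SVP in the gas phase, in electronic energy, above the separated molecules.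

Now the two ends of the step. The level of the geometry yields a reaction energy of -51.1 kcal/mol at B3LYP-D3(BJ)/def2-SVP in the gas phase, in electronic energy, between the separate, relaxed molecules of the two sides. The first single-point level brings a reaction energy of -68.1 kcal/mol at M06-2X/def2-TZVP//B3LYP-D3(BJ)/def2-SVP in the gas phase, in electronic energy, between the separate, relaxed molecules of the two sides. The second brings a reaction energy of -70.4 kcal/mol at ωB97X-D/def2-TZVP//B3LYP-D3(BJ)/def2-SVP in the gas phase, in electronic energy, between the separate, relaxed molecules of the two sides. The third brings a reaction energy of -56.1 kcal/mol at ωB97X-D/6-311+G(d,p)//B3LYP-D3(BJ)/def2-SVP in the gas phase, in electronic energy, between the separate, relaxed molecules of the two sides.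

Each single-point barrier can now be set beside the barrier of the geometry's own level, in the same sequence. Going from B3LYP-D3(BJ)/def2-SVP to M06-2X/def2-TZVP//B3LYP-D3(BJ)/def2-SVP, in electronic energy in the gas phase, raises the barrier, counted from the separated molecules, by 14.7 kcal/mol. Going from B3LYP-D3(BJ)/def2-SVP to ωB97X-D/def2-TZVP//B3LYP-D3(BJ)/def2-SVP, in electronic energy in the gas phase, raises the barrier, counted from the separated molecules, by 10.7 kcal/mol. Going from B3LYP-D3(BJ)/def2-SVP to ωB97X-D/6-311+G(d,p)//B3LYP-D3(BJ)/def2-SVP, in electronic energy in the gas phase, raises the barrier, counted from the separated molecules, by 9.6 kcal/mol.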